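Which bonds change in `C[n:9]1[n:4][n:3][c:8](-c2ccccc2-c2ccoc2)[n:5]1>>C[N-:9][N+:5]#[C:8]c1ccccc1-c1ccoc1.[N:4]#[N:3]`, and how high is the barrier of this step? In `C[n:9]1[n:4][n:3][c:8](-c2ccccc2-c2ccoc2)[n:5]1` a methyl group sits on N9 and an aryl group sits on C8. As drawn, from left to right, this step is a loss of dinitrogen from a 2,5-disubstituted tetrazole to a nitrile imine.

The tetrazole ring has five members, four nitrogens and one carbon, in the sequence N9, N4, N3, C8, N5, and N5 closes the ring back to N9. The two substituted ring atoms, N9 and C8, are linked on one side through N5 alone and on the other through the pair N4 and N3. N4, N3 and N5 bear no substituent. The aryl group on C8 is a benzene ring, and the ring carbon next to its point of attachment carries a furan ring, bound through a carbon with no direct bond to the furan oxygen. The benzene and furan rings stay as drawn on both sides of the reaction.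

Two ring bonds break: C8-N3 and N9-N4. These are the two bonds that tie the pair N4 and N3 to the rest of the ring, so the ring opens at both. The pair becomes `[N:4]#[N:3]`, in which N4-N3 is a triple bond. The remaining atoms make up `C[N-:9][N+:5]#[C:8]c1ccccc1-c1ccoc1`, an open chain in which N5 stands between C8 and N9. In this chain C8-N5 is drawn as a triple bond, C8 bears the aryl group, N5 bears a formal positive charge, and N9 bears the methyl group and a formal negative charge.

B3LYP-D3(BJ)/def2-SVP, gas phase, for energies, geometries and harmonic frequencies alike; in this class one molecule passes through the saddle point, and both barriers count from the reactant at its lowest located minimum. The energy that vibrations keep at absolute zero, the zero-point energy, differs between starting point and saddle point: that difference is added. The barrier goes from 41.3 kcal/mol in electronic energy to 37.7 kcal/mol with zero-point energy: by -3.6 kcal/mol. 197 reactions of the class are counted: their median correction is -3.7 kcal/mol, and four of five run from -3.9 kcal/mol to -3.6 kcal/mol. A margin of 0.2 kcal/mol around the electronic barrier less 3.7 kcal/mol took in at least four in five of these reactions: keep it for a further reaction. Here: 41.3 kcal/mol less 3.7 kcal/mol leaves 37.6 kcal/mol, against 37.7 kcal/mol computed: 0.1 kcal/mol apart, inside the margin.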